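`C[C@@H:3]1[S:2][CH:7]=[C:8]1c1c(F)c(F)c(F)c(F)c1F`

Which of the bonds S2-C3, S2-C7, C7-C8 and C8-C3 have to be made or broken in this reaction: `C[C@@H:3]1[S:2][CH:7]=[C:8]1c1c(F)c(F)c(F)c(F)c1F>>C/[CH:3]=[C:8](\c1c(F)c(F)c(F)c(F)c1F)[CH:7]=[S:2]`?

The step drawn here, read from left to right, is a four-electron ring opening of a 2H-thiete.

What does the reactant hold? The reactant `C[C@@H:3]1[S:2][CH:7]=[C:8]1c1c(F)c(F)c(F)c(F)c1F` is a four-membered ring of S2, C3, C8 and C7. The sulfur atom S2 is joined by single bonds to C3 and to C7, and C7 and C8 share the ring's one double bond. C3 is a stereocentre and bears a methyl group and one hydrogen. C7 bears one hydrogen. C8 bears the pentafluorophenyl group, a benzene ring with a fluorine atom on each of its five remaining positions.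

Which sigma bond is lost? S2-C3 breaks. This is the one bond of the drawing that disappears, and the ring opens there. No new sigma bond forms between atoms that were apart in the reactant.

What happens to the bonds between the atoms that stay joined? C7-C8 drops to a single bond. S2-C7 rises to a double bond, and C8-C3 rises to a double bond.

What is new in the product? The product `C/[CH:3]=[C:8](/[CH:7]=[S:2])c1c(F)c(F)c(F)c(F)c1F` is an open chain and a thioaldehyde, with S2 as a terminal atom that bears its double bond to C7 and nothing else. C3 has lost its stereocentre and carries its methyl group and hydrogen on a new carbon-carbon double bond, with the methyl group trans to C7.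

In this class one molecule passes through the saddle point; its barriers here are measured from the reactant at its lowest located minimum, at B3LYP-D3(BJ)/def2-SVP, on that level's own geometries and harmonic frequencies, the gas ideal at 1 atm, 298.15 K.

To reach a free energy of activation the electronic barrier is corrected for zero-point energy, for thermal enthalpy and, through minus the temperature times its change, for entropy.

This step's correction, -1.6 kcal/mol, is the barrier in free energy, 21.1 kcal/mol, less the electronic barrier, 22.7 kcal/mol.

A lone molecule gives up neither its translation nor much of its rotation on the way up, so the entropy term stays small: -0.3 kcal/mol.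

Four in five corrections among 106 counted steps of this class fall between -1.9 kcal/mol and -0.5 kcal/mol; the median is -1.2 kcal/mol; the step told here lies inside that range.

Take 1.2 kcal/mol off a further step's electronic barrier to estimate its barrier in free energy; of the class's counted steps at least four in five lay within the margin, 0.7 kcal/mol.

What the median correction gives here, 21.5 kcal/mol, misses the computed 21.1 kcal/mol by 0.4 kcal/mol: inside the margin.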